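The bonds to be made and broken can be read from the reaction as drawn, `C/[N:1]=[CH:5]\C.N#[C:7][NH:3]N>>C[N:1]([C:7]#N)[CH:5](C)[NH:3]N`. C5-N3 forms and N1-C7 forms, N3-C7 breaks, and C5-N1 drops to a single bond.

What does that mean for the atoms? The cyano group starts on N3 and ends on N1. N3 keeps its neighbouring nitrogen and ends on C5, the carbon that bears a methyl group. At the saddle point the reacting atoms, N1, C5, N3 and C7, form a ring of four atoms.

Where do the structures come from? The saddle point and the minima on both sides were optimised at B3LYP-D3(BJ)/def2-SVP in gas phase. Every other level in this account is a single point on those structures. Two questions are open: how high is the barrier at each level, and how far do the numbers stand apart?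

The geometry's own level comes first. Barriers are counted from the separated molecules; unless something else is named they are given in electronic energy, in the gas phase, at B3LYP-D3(BJ)/def2-SVP. The calculation gives a barrier of 40.9 kcal/mol in electronic energy above the separated molecules at B3LYP-D3(BJ)/def2-SVP in the gas phase.

What do the single points give? The first of them comes to a barrier of 46.9 kcal/mol in electronic energy above the separated molecules at B3LYP/def2-SVP//B3LYP-D3(BJ)/def2-SVP in the gas phase. The second, with another functional and another basis set, comes to a barrier of 47.0 kcal/mol in electronic energy above the separated molecules at ωB97M-V/def2-TZVP//B3LYP-D3(BJ)/def2-SVP in the gas phase.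

How far does each of these numbers stand from the one at the geometry's own level? Taking the levels in the same order, going from B3LYP-D3(BJ)/def2-SVP to B3LYP/def2-SVP//B3LYP-D3(BJ)/def2-SVP, in electronic energy in the gas phase, raises the barrier, counted from the separated molecules, by 5.9 kcal/mol. For the second single point, going from B3LYP-D3(BJ)/def2-SVP to ωB97M-V/def2-TZVP//B3LYP-D3(BJ)/def2-SVP, in electronic energy in the gas phase, raises the barrier, counted from the separated molecules, by 6.1 kcal/mol.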